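`Fc1ccc([C@@:5]23O[C@@H:8]([CH:1]=[CH:7]2)[C:9](C(F)(F)F)=[C:2]3C(F)(F)F)cc1>>Fc1ccc(-[c:5]2o[cH:8][c:9](C(F)(F)F)[c:2]2C(F)(F)F)cc1.[CH:7]#[CH:1]`

`FC(F)[C@@:5]12O[C@@H:8]([CH:1]=[CH:7]1)[C:9](C(F)(F)F)=[C:2]2C(F)(F)F>>FC(F)[c:5]1o[cH:8][c:9](C(F)(F)F)[c:2]1C(F)(F)F.[CH:7]#[CH:1]`

The pair shown is made of two reactions of a single class: from left to right as drawn, a retro-Diels-Alder loss of an alkyne from a 7-oxanorbornadiene to a furan each time.

The 4-fluorophenyl member and the difluoromethyl member share one bicyclic frame on the left-hand side. Its bridgehead atoms, C5 and C8, are joined by three bridges: a single oxygen atom, the pair C7 and C1 linked by a carbon-carbon double bond, and the pair C2 and C9 linked by a second carbon-carbon double bond. C2 and C9 each carry a trifluoromethyl group, and C8 carries a hydrogen atom. The left-hand side of each reaction is this one molecule. The right-hand side holds two molecules: a furan, whose five-membered ring consists of the oxygen atom with C5, C2, C9 and C8, and acetylene, made up of C1 and C7. In both reactions, C5-C7 and C8-C1 are gone on the right-hand side. No bond joins two atoms there that were unbonded on the left. C1-C7 rises to a triple bond, C5-C2 and C9-C8 each rise to a double bond, and C2-C9 drops to a single bond. The one group that is changed is the substituent on C5: a 4-fluorophenyl group in the 4-fluorophenyl member, a difluoromethyl group in the difluoromethyl member. On the left-hand side it sits on a bridgehead, on an atom whose bonds change. On the right-hand side it sits on that same atom, C5, now a furan ring carbon next to the ring oxygen.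

The reaction energies compared are electronic ones, from the single level B3LYP-D3(BJ)/def2-SVP; either member's reaction energy is a difference between the separate, relaxed molecules of the two sides: right-hand side less left-hand side; lower means further towards the negative; at 1.0 kcal/mol or less apart, two reaction energies are too close to call; the structures of reactants and products were optimised once, in the gas phase, and both media use them.

In the gas phase, 11.7 kcal/mol is computed as the reaction energy of the 4-fluorophenyl member, 18.1 kcal/mol as that of the difluoromethyl member: the 4-fluorophenyl member is lower in reaction energy by 6.4 kcal/mol.

For the reaction energy in a conductor-like polarizable continuum model of toluene the calculation returns 10.9 kcal/mol for the 4-fluorophenyl member and 16.8 kcal/mol for the difluoromethyl member: the 4-fluorophenyl member is lower in reaction energy by 5.9 kcal/mol.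

The difference, the difluoromethyl member's reaction energy less the 4-fluorophenyl member's, is what a formal exchange would cost or give: the difluoromethyl member's reaction forwards together with the 4-fluorophenyl member's backwards.

From the gas phase to the conductor-like model of toluene, -0.8 kcal/mol is the shift of the 4-fluorophenyl member's reaction energy and -1.3 kcal/mol that of the difluoromethyl member's; the difference between the two changes by 0.5 kcal/mol, from +6.4 kcal/mol to +5.9 kcal/mol.

The count for this class covers 202 pairs built from 157 reactions: a reaction energy shifts by 0.6 kcal/mol in the median, a difference by 0.2 kcal/mol (sizes only); eight in ten differences change by 0.4 kcal/mol at most; 108 pairs can be ranked in the gas phase, and in the conductor-like model of toluene the ranking is unchanged in 101, reversed in none and lost, as too close, in 7; this pair was itself counted.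

On a further pair from this class, carry the difference in the gas phase over unchanged; eight times out of ten the difference in the conductor-like model of toluene lies within 0.4 kcal/mol of that; the ranking is kept in 101 of 108 ranked pairs; single reaction energies are shifted at least twice as much, 0.6 kcal/mol against 0.2 kcal/mol in the median; the accuracy of the continuum model is not what these counts test.

For this pair the rule is off by 0.5 kcal/mol, a miss outside the 0.4 kcal/mol that covers eight pairs in ten; the ranking is the same both times: the 4-fluorophenyl member lies lower in the gas phase and in the conductor-like model of toluene.

How often such an estimate holds was counted on some computed cases of the class; for further cases it may hold less often.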